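How high is the barrier of the step `c1coc(S[C:4]([O:1][CH2:9][CH:8]=[CH2:6])=[S:7])n1>>c1coc(S[C:4](=[O:1])[S:7][CH2:6][CH:8]=[CH2:9])n1`, and what does it say for a next step of its class? To get from the left side to the right, S7-C6 must form and O1-C9 must break. The step drawn here, read from left to right, is a concerted [3,3] rearrangement of an O-allylic thiono compound to the S-allylic thiolo compound. The reactant `[CH2:6]=[CH:8][CH2:9][O:1][C:4](=[S:7])Sc1ncco1` is built around C4, which carries three heteroatoms: S7 through a double bond, O1 through a single bond, and a further sulfur atom through a single bond. That further sulfur links C4 to the carbon between oxygen and nitrogen in a five-membered ring of three carbons, one nitrogen and one oxygen. O1 bears a three-carbon chain: C9 is a methylene group on O1, C8 is a methine carbon, and C6 is a terminal methylene group joined to C8 by a double bond. The product `[CH2:9]=[CH:8][CH2:6][S:7][C:4](=[O:1])Sc1ncco1` has the new bond S7-C6, and C6 is now a methylene group on sulfur. C4-O1 rises to a double bond and S7-C4 drops to a single bond; C9-C8 rises to a double bond, C8-C6 drops to a single bond, and C9 ends as the terminal methylene group. At the saddle point the reacting atoms form a ring of six atoms, a boat. On geometries from B3LYP-D3(BJ)/def2-SVP throughout: electronic energies in the gas phase, with barriers from the reactant at its lowest located minimum. +5.8 kcal/mol: by so much this step's barrier moves from B3LYP-D3(BJ)/def2-SVP, 22.9 kcal/mol, to ωB97M-V/def2-TZVP, 28.7 kcal/mol. That move has a median of +5.1 kcal/mol in its class (201 steps computed alike) and runs from +4.1 kcal/mol to +5.8 kcal/mol in eight of ten: this step lies at the upper edge of that span. Add the class's median to a barrier at B3LYP-D3(BJ)/def2-SVP: in eight of ten or more of these steps the sum lay within 1.0 kcal/mol of the barrier at ωB97M-V/def2-TZVP; on a next step of the class allow for as much. Left as it stands, this step's 22.9 kcal/mol at B3LYP-D3(BJ)/def2-SVP lies 5.8 kcal/mol from its barrier at ωB97M-V/def2-TZVP; the sum with the median, 28.0 kcal/mol, is 0.7 kcal/mol off, within the allowance. The 201 steps counted do not include this step.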